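Bonds that change in `O=[S:3]1(=O)[CH2:1][CH:8]=[CH:6][C@@H:7]1C1CCC1>>O=[S:3]=O.C1CC(/[CH:7]=[CH:6]/[CH:8]=[CH2:1])C1`: C1-S3 breaks, C7-S3 breaks, and no new link appears between atoms that start apart. The rest is bond order along the carbon chain. C1-C8 rises to a double bond. C6-C7 rises to a double bond. C8-C6 drops to a single bond.

Now the left side, atom by atom. The ring has five members: S3, C1, C8, C6 and C7. S3 is a sulfone sulfur, with two doubly bonded oxygens and the two ring carbons as its neighbours. C1 is a methylene. C8 and C6 each carry one hydrogen and share the ring's only double bond. C7 bears one hydrogen and the cyclobutyl group, and it is the one stereocentre as drawn.

Then the right side. One molecule goes in and two come out. S3 leaves with both oxygens as sulfur dioxide, `O=S=O`. The four carbons C1, C8, C6 and C7 stay connected in that sequence and make up the open-chain diene `[CH2:1]=[CH:8]/[CH:6]=[CH:7]/C1CCC1`. C1 is now a terminal methylene, and C7 is now an alkene carbon, so the stereocentre is gone. As drawn, the cyclobutyl group and C8 stand trans across the C6-C7 double bond. The four-membered ring has no bond on the list of changes and comes through intact.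

Tally for the step: two single bonds to sulfur are lost, and the one double bond of the ring is traded for two in the chain. All of this is drawn as one step, with one saddle point between the ring and the two products. The question for these notes is how high that saddle point stands.

No structure was relaxed in a solvent: each number there rests on single points at the gas-phase geometries and is set against the gas phase; energies are electronic, at B3LYP-D3(BJ)/def2-SVP, the barrier counted from the minimum at the reactant end of the path; 0.5 kcal/mol or less counts as about the same.

The calculation gives the step a barrier of 17.7 kcal/mol in the gas phase.

In the conductor-like model acetonitrile raises the barrier by 0.8 kcal/mol and toluene raises it by 0.5 kcal/mol: the second counts as about the same as in the gas phase.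

S3 carries its two oxygens on both sides of the arrow.

In SMD acetonitrile raises the barrier by 0.7 kcal/mol and toluene raises it by 0.3 kcal/mol: the second counts as about the same as in the gas phase.

C1 and C7 are the two carbons bonded to S3 as drawn.

The conductor-like model and SMD lie within 0.5 kcal/mol of each other in the barrier, for each solvent.

The charges are IAO charges.

The labelled atoms are the sulfur S3 and the carbons C1, C8, C6 and C7 of the ring as drawn; at them C1-S3 breaks, C7-S3 breaks, C1-C8 rises to a double bond, C6-C7 rises to a double bond and C8-C6 drops to a single bond.

At the transition state the labelled atoms bear 0.63 e less charge, signs aside, than at the reactant end of the path.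

In every 100 steps computed alike whose labelled atoms bear over 0.10 e less charge, signs aside, at the transition state, acetonitrile in the conductor-like model lowers the barrier in 31, raises it in 33 and leaves it about the same in 36: this step belongs to the 33 with the higher barrier; in SMD acetonitrile raises this step's barrier. With the geometries unchanged, a better level, ωB97M-V/def2-TZVP, gives this step a gas-phase barrier of 30.9 kcal/mol.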